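Let us put the whole step on the board, labels and all: `C[N:4]([C:5](c1ccccc1Cl)=[O:7])[SiH:2](C)C>>C/[N:4]=[C:5](\c1ccccc1Cl)[O:7][SiH:2](C)C`. We start on the left. N4 carries three groups: a methyl group, the silicon Si2 and the carbonyl carbon C5. Si2 in turn holds one hydrogen and two methyl groups. C5 holds the oxygen O7 and a benzene ring with a chlorine on the ring carbon next to the point of attachment. The silicon and O7 are therefore linked through N4 and C5. Now we look at the right side. The silicon is bonded to O7, N4 keeps its methyl group and C5 keeps its ring. As drawn, from left to right, this step is a 1,3-shift of a silyl group from nitrogen to oxygen. Reading the two drawings against each other, we see that Si2-O7 forms and Si2-N4 breaks. N4-C5 rises to a double bond, and C5-O7 drops to a single bond.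

That is the bookkeeping, and it gives us no height. So, when we say the barrier of this step, which number do we mean? How far does that number move if we keep the structures and change the method behind the energy? How far does it move once a solvent continuum surrounds the molecule? And where does the path end, relative to where it began?

To have one place to stand, the level is ωB97M-V/def2-TZVP//B3LYP-D3(BJ)/def2-SVP in the gas phase and the energies are given in electronic energy, unless something else is named; a barrier is counted from the reactant at its lowest located minimum. The saddle point of our step stands at a barrier of 13.9 kcal/mol in electronic energy above the reactant at its lowest located minimum at ωB97M-V/def2-TZVP//B3LYP-D3(BJ)/def2-SVP in the gas phase.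

That is one number for one saddle point. Now we leave the geometries alone and change the energy method. Keeping the structures of the saddle point and of the minima on both sides as B3LYP-D3(BJ)/def2-SVP gave them, the barrier in electronic energy above the reactant at its lowest located minimum in the gas phase is 16.0 kcal/mol at B3LYP-D3(BJ)/def2-SVP, 15.1 kcal/mol at M06-2X/def2-TZVP, 14.6 kcal/mol at PBE0-D3(BJ)/def2-SVP, 13.7 kcal/mol at PBE0-D3(BJ)/def2-TZVP and 13.9 kcal/mol at ωB97M-V/def2-TZVP. Each of these can be held against the method that produced the geometries. We take them in turn. Going from B3LYP-D3(BJ)/def2-SVP to M06-2X/def2-TZVP//B3LYP-D3(BJ)/def2-SVP, in electronic energy in the gas phase, moves the barrier, counted from the reactant at its lowest located minimum, by 0.9 kcal/mol, which counts as about the same. Next on the board, going from B3LYP-D3(BJ)/def2-SVP to PBE0-D3(BJ)/def2-SVP//B3LYP-D3(BJ)/def2-SVP, in electronic energy in the gas phase, lowers the barrier, counted from the reactant at its lowest located minimum, by 1.4 kcal/mol. One further comparison remains: going from B3LYP-D3(BJ)/def2-SVP to PBE0-D3(BJ)/def2-TZVP//B3LYP-D3(BJ)/def2-SVP, in electronic energy in the gas phase, lowers the barrier, counted from the reactant at its lowest located minimum, by 2.3 kcal/mol.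

Last, we wrap the molecule in a continuum, one solvent at a time, and stay with the geometry's own method. We begin with one solvent and its two continuum treatments. Going from the gas phase to a conductor-like polarizable continuum model of acetonitrile at B3LYP-D3(BJ)/def2-SVP, in electronic energy, moves the barrier, counted from the reactant at its lowest located minimum, by 0.9 kcal/mol, which counts as about the same; going from the gas phase to the SMD (solvation model based on density) continuum model of acetonitrile at B3LYP-D3(BJ)/def2-SVP, in electronic energy, moves the barrier, counted from the reactant at its lowest located minimum, by 0.4 kcal/mol, which counts as about the same. The second solvent gets the same two treatments. Going from the gas phase to a conductor-like polarizable continuum model of toluene at B3LYP-D3(BJ)/def2-SVP, in electronic energy, moves the barrier, counted from the reactant at its lowest located minimum, by 0.5 kcal/mol, which counts as about the same; going from the gas phase to the SMD (solvation model based on density) continuum model of toluene at B3LYP-D3(BJ)/def2-SVP, in electronic energy, moves the barrier, counted from the reactant at its lowest located minimum, by 0.2 kcal/mol, which counts as about the same.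

Where does the step lead? Our step closes with a reaction energy of 4.0 kcal/mol in electronic energy between the minima at the two ends of the path at B3LYP-D3(BJ)/def2-SVP in the gas phase. It also closes with a reaction energy of 1.9 kcal/mol in electronic energy between the minima at the two ends of the path at ωB97M-V/def2-TZVP//B3LYP-D3(BJ)/def2-SVP in the gas phase.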